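A: Take `O=CC1=C[C@H](c2ccccc2)N=NC1`, one starting ring with two ways out. Walk round it by the labels in `O=C[C:3]1=[CH:8][C@H:6](c2ccccc2)[N:9]=[N:4][CH2:2]1`. C2 is a methylene carbon joined to N4. N4 is double-bonded to N9, and N9 joins C6. C6 carries the phenyl group and joins C8. C8 is double-bonded to C3, and C3 carries the aldehyde group and closes the ring back to C2.

B: A six-membered ring, then, with two nitrogens side by side. What leaves it, and what stays behind?

A: Dinitrogen leaves, and an open chain stays behind. Drawn with labels, the Z-alkene path is `O=C[C:3]1=[CH:8][C@H:6](c2ccccc2)[N:9]=[N:4][CH2:2]1>>O=C[C:3](/[CH:8]=[CH:6]\c1ccccc1)=[CH2:2].[N:9]#[N:4]`, and the E-alkene path is `O=C[C:3]1=[CH:8][C@H:6](c2ccccc2)[N:9]=[N:4][CH2:2]1>>O=C[C:3](/[CH:8]=[CH:6]/c1ccccc1)=[CH2:2].[N:9]#[N:4]`.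

B: Do the two paths break different bonds?

A: They break the same two. C6-N9 breaks and C2-N4 breaks. C6-C8 rises to a double bond, C3-C2 rises to a double bond, N4-N9 rises to a triple bond, and C8-C3 drops to a single bond. C2 ends as a methylene end on C3, and the aldehyde group stays where it was.

B: Then the fork lies in the name alone, with the arrangement about C6-C8 in the product as Z-alkene on one path and E-alkene on the other. That leaves three questions. What do the two breaking bonds look like at each transition state? How high is each barrier? And what sets the two saddle points apart?

A: A word on the measure used from here on: bond orders are Wiberg bond orders in the IAO basis, at B3LYP-D3(BJ)/def2-SVP. Start with the Z-alkene path. Its saddle point shows C6-N9 at 1.99 Å and C2-N4 at 1.64 Å at the Z-alkene transition state. C6-N9 stands at 46% of its change in bond order.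

B: Which of the two distances is the shorter one there?

A: C2-N4 at the Z-alkene transition state, 1.64 Å, is shorter than C6-N9, 1.99 Å.

B: Now the other path, please, in the same terms.

A: The optimised structure on that path has C6-N9 at 1.91 Å and C2-N4 at 1.62 Å at the E-alkene transition state. C6-N9 stands at 40% of its change in bond order. For the pair of distances, C2-N4 at the E-alkene transition state, 1.62 Å, is shorter than C6-N9, 1.91 Å.

B: What about C2-N4 from one path to the other? Do the two part there?

A: The two paths are about the same in the C2-N4 distance and the share of its change in bond order that C2-N4 has made, all at the transition state.

B: And where do the two saddle points lie on the way from the ring to the products?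

A: The transition state is early in both paths.

B: Then on to the energy. How high is each barrier?

A: The convention comes before any number: barriers are counted from the reactant at its lowest located minimum; unless something else is named they are given in electronic energy, in the gas phase, at ωB97M-V/def2-TZVP//B3LYP-D3(BJ)/def2-SVP. In the calculation, from the E-alkene path to the Z-alkene path the barrier in electronic energy above the reactant at its lowest located minimum at ωB97M-V/def2-TZVP//B3LYP-D3(BJ)/def2-SVP in the gas phase goes up by 3.8 kcal/mol, from 8.4 kcal/mol to 12.2 kcal/mol.

B: Which path comes out favoured?

A: The E-alkene path is favoured over the Z-alkene path, of the paths computed.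

B: And with the level used for the geometries?

A: There, the barrier in electronic energy above the reactant at its lowest located minimum at B3LYP-D3(BJ)/def2-SVP in the gas phase on the Z-alkene path, 7.0 kcal/mol, is higher than that on the E-alkene path, 4.4 kcal/mol.

B: What about the overall energy, from the ring to the separated products on each path?

A: Set side by side, the reaction energy in electronic energy between the separate, relaxed molecules of the two sides at ωB97M-V/def2-TZVP//B3LYP-D3(BJ)/def2-SVP in the gas phase on the Z-alkene path, -35.9 kcal/mol, is higher than that on the E-alkene path, -39.1 kcal/mol.

B: Back to the structures, then. Which feature of the two saddle points differs?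

A: Look at C6-N9. C6-N9 at the E-alkene transition state, 1.91 Å, is shorter than that bond at the Z-alkene transition state, 1.99 Å.

B: And the bond order of that same bond, measured as a share of its whole change?

A: The share of its change in bond order that C6-N9 has made at the Z-alkene transition state, 46%, is larger than that at the E-alkene transition state, 40%.

B: Does the barrier in this pair go along with the C6-N9 distance at the transition state?

A: In this pair the lower barrier in electronic energy above the reactant at its lowest located minimum at ωB97M-V/def2-TZVP//B3LYP-D3(BJ)/def2-SVP in the gas phase goes with the shorter C6-N9 distance at the transition state.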